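Bonds first. Here is my step: `[Rh+2:3]<-1<-2<-3<-4([O:5]C(C)=[O:2])(<-[c]5(C)[c]1([c]2(C)[c-]3(C)[c]45C)C)<-[n:1]1c(ccnc1N(c1ccccc1)C(C(=O)OCC)=O)-c1ccnc[cH:4]1>>[Rh+2:3]<-1<-2<-3<-45(<-[O:5]=C([OH:2])C)(<-[c]6(C)[c]1([c]4(C)[c-]3(C)[c]26C)C)<-[n:1]1c(-c2[c:4]5cncc2)ccnc1N(c1ccccc1)C(C(OCC)=O)=O`. As drawn, Rh3-C4 and H4-O2 form, and C4-H4 breaks. What happens here is a carbon-hydrogen cleavage at rhodium in which a bound carboxylate takes the hydrogen. Now I look at the metal. The ligands on Rh3 at the start include pentamethylcyclopentadienyl and acetate. A neural network potential named OrbMol v2 gave both energies and geometries. I also find N1 on Rh3, a pyrimidine nitrogen. O5 is the acetate oxygen held by Rh3. O2 is its partner, pendant on the same carbon. C4 carries H4 on a pyridine ring, and that ring is joined to the pyrimidine carbon beside N1. On the other side of N1, the pyrimidine carries an amino nitrogen with a phenyl group and an ethyl oxalyl group. At the end, Rh3, N1 and C4 sit in one ring with the two linking carbons. O5 stays on the metal there, now as the carbonyl oxygen of acetic acid. The system is a cation with one charge, computed without a counterion. The start is the form with one arm of the carboxylate free, and the cost of reaching it from the chelate is left out.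

The forecaster saw the drawing, the kind of step and a note on the starting form, and no number. It took the cationic rhodium centre for a good electrophile and the pendant O2 for an internal base, with Rh3 taking C4 as O2 took H4 in one concerted move. It judged H4 fairly acidic, as C4 sat on an electron-poor pyridine ring, and it counted on a strong bond from that carbon to rhodium. Forming the chelate asked the two heteroaryl rings to come toward coplanarity, and it saw the bulky amino group beside N1 pressing on the pentamethylcyclopentadienyl methyls, which added strain and pushed a moderate barrier up a little. For the end it weighed the lost acetate bond and the weak carbonyl donor against the new aryl bond, and it called the balance even or a little uphill. At the transition state it pictured Rh3 already near its final distance from C4, with C4-H4 well stretched and the proton about midway.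

The calculation comes next. How far has the metal come at the top? Rh3-C4 comes to 2.23 Å at the top, against 2.82 Å at the outset and 2.04 Å at the finish. On Rh3-C4 in the transition state the forecaster said 2.21 Å, which is 0.02 Å too short. What about the hydrogen? C4-H4 goes from 1.09 Å at the outset to 1.34 Å at the top. For C4-H4 at the saddle the guess stood at 1.35 Å, 0.01 Å too long. At the top H4-O2 is 1.31 Å, at the finish 0.98 Å. And the donors that stay on the metal? Rh3-N1 is 2.27 Å at the outset, 2.24 Å at the top and 2.18 Å at the finish. At the top Rh3-O5 is 2.08 Å; it is 2.02 Å at the outset and 2.15 Å at the finish. I check the angles too. The angle N1-Rh3-C4 moves from 74° at the top to 77° at the finish. The angle O5-Rh3-C4 is 100° at the top.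

On to the energies. OrbMol v2 approximates ωB97M-V/def2-TZVPD, and a small network taught at that level on like steps corrected the electronic energies. Zero-point energy is left out of the electronic energies, and a hydrogen moves in this step. What does the climb cost? The scale is gas-phase electronic energy, from the starting form. I read an 8.0 kcal/mol barrier off the path. The path was followed from a single initial conformer. The forecast of 16.0 kcal/mol for the barrier lay 8.0 kcal/mol too high. Where does the step end? The end lies 6.4 kcal/mol below the start. From there I face a barrier of 14.4 kcal/mol for the way back. For the end minus the start the guess stood at 2.0 kcal/mol, 8.4 kcal/mol too high.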